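As drawn, the first partner `F[C:4](=[CH2:8])[CH:9]=[O:1]` carries a fluorine on C4, the carbon that joins the methylene end C8 to the aldehyde carbon C9, and C9 bears the oxygen O1. The second partner `C1C[CH:3]=[CH:7]1` is a four-membered ring whose double bond lies between C3 and C7; each of these two carbons is flanked by a ring methylene group. In the product `F[C:4]1=[CH:9][O:1][C@@H:3]2CC[C@@H:7]2[CH2:8]1` a six-membered ring containing O1 is fused to the four-membered ring along C3 and C7. Two bonds form: C8-C7 closes at the methylene end and O1-C3 closes at the oxygen end. Within the first partner, C8-C4 drops to a single bond and C9-O1 drops to a single bond. C4-C9 rises to a double bond. C7-C3 drops to a single bond. The reacting atoms form a ring of six at the transition state, and the arrangement treated is the exo one.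

What would one expect from these structures alone? The forecaster reasoned that the fluorine would lower the empty orbital of the first partner. The forecaster thought that donation from the ring double bond into this orbital would be the main interaction, and that its largest coefficient would sit on C8. The forecaster judged the oxygen to be a poor nucleophile toward a simple alkene. The carbon-carbon bond should therefore run ahead of the carbon-oxygen bond. The forecaster pictured no intermediate, and it reasoned that both bonds would be completed in a single passage. The forecaster argued that two sigma bonds would replace two pi bonds with a large release of energy, so the saddle point should come early. For the height, the forecaster thought that the four-membered alkene would help, but it reasoned that the fluorinated aldehyde would accept only mildly.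

Two conventions are needed before the path is followed. Throughout, by bond order is meant the Wiberg bond order in the IAO basis. For the energies, the level is B3LYP-D3(BJ)/def2-SVP in the gas phase and the energies are given in electronic energy, unless something else is named; a barrier is counted from the complex of the two partners.

At the reactant end, the distances to look at are those between the two pairs of atoms that are to be joined: at 3% of the stretch of the path in which the bonds change the electronic energy at B3LYP-D3(BJ)/def2-SVP in the gas phase is 11.0 kcal/mol above the complex of the two partners, with C8-C7 at 2.57 Å (bond order 0.07), O1-C3 at 2.53 Å (0.05).

Where does the saddle point stand on this stretch? The blind forecast that the transition state would be early holds: judged by how far the bond changes have come, the transition state is early. The top of the path corresponds to a barrier of 21.6 kcal/mol in electronic energy above the complex of the two partners at B3LYP-D3(BJ)/def2-SVP in the gas phase. A single-point energy on the same geometries yields a barrier of 27.0 kcal/mol in electronic energy above the complex of the two partners at ωB97M-V/def2-TZVP//B3LYP-D3(BJ)/def2-SVP in the gas phase. Regarding the height, the blind forecast of 18.0 kcal/mol for the barrier in electronic energy above the complex of the two partners at B3LYP-D3(BJ)/def2-SVP in the gas phase lies 3.6 kcal/mol under the calculated value.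

The next thing to examine is the sequence of the two closures. The blind forecast that C8-C7 would change before O1-C3 along the path holds: along the path O1-C3 lags behind C8-C7. As to the number of stages, the forecast that the path would run in one stage holds: the path has a single stage.

What remains is the state of the new ring at the product end, where at 96% of the stretch of the path in which the bonds change the electronic energy at B3LYP-D3(BJ)/def2-SVP in the gas phase is 15.5 kcal/mol below the complex of the two partners, with C8-C7 at 1.56 Å (bond order 0.97), O1-C3 at 1.63 Å (0.84).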